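How does the allyl group get from the oxygen to the carbon that carries the aryl ring, and how high is the climb on the way?

Start with the drawing: `FC(F)(F)c1ccc(/[CH:2]=[CH:1]/[O:6][CH2:8][CH:3]=[CH2:9])cc1>>FC(F)(F)c1ccc([C@H:2]([CH2:9][CH:3]=[CH2:8])[CH:1]=[O:6])cc1`. C2 carries the aryl ring, and that ring has a trifluoromethyl group at the position opposite C2. C2 is double-bonded to C1, and C1 is bonded to O6. O6 is bonded to the methylene carbon C8, C8 is bonded to C3, and C3 is double-bonded to the methylene end C9. Read along that chain and you pass six atoms: C2, C1, O6, C8, C3, C9. Its two ends are the atoms that meet: C2-C9 forms, and O6-C8 breaks. Inside the chain the double bonds move: C1-O6 rises to a double bond, C8-C3 rises to a double bond, C2-C1 drops to a single bond and C3-C9 drops to a single bond. In the drawn product C2 carries the aryl ring, the aldehyde carbon C1 and the methylene carbon C9.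

The step drawn here, read from left to right, is a Claisen-type [3,3]-sigmatropic rearrangement of an allyl vinyl or allyl aryl ether, sulfide or amine.

At the transition state the reacting atoms form a ring of six atoms in a boat shape. The forecaster reasoned that a boat would suffer from eclipsing and from poorer overlap between the two termini, so the barrier should stand above that of a chair. The forecaster expected O6-C8 to change before C2-C9. It reasoned that the oxygen lone pair would assist departure and that the carbon-oxygen bond of the enol ether would be comparatively weak. The aryl group on C2 was thought to delay the new carbon-carbon bond. It judged that the transition state would lie roughly midway and so be central. It concluded that a single transition state with no intermediate would mean a path in one stage.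

Now let us walk the path. Energies are given in electronic energy at B3LYP-D3(BJ)/def2-SVP in the gas phase and a barrier is counted from the minimum at the reactant end of the path, unless something else is named. By bond order is meant the Wiberg bond order in the IAO basis. Keep your eye on C2-C9 and O6-C8: the point at 4% of the stretch of the path in which the bonds change has an electronic energy at B3LYP-D3(BJ)/def2-SVP in the gas phase of 17.2 kcal/mol above the minimum at the reactant end of the path, with 2.72 Å for C2-C9 (bond order 0.03), 1.54 Å for O6-C8 (0.83).

Where does the transition state lie? The transition state comes at 38% of the stretch of the path in which the bonds change. The blind forecast that the transition state would be central holds: at the transition state the two forming and breaking bonds stand, on average, at 44% of their change in bond order; under 40% counts as early and over 60% as late, so it is central; the per cent of the stretch measures something else, the place on the way.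

Do C2-C9 and O6-C8 change together or one after the other? O6-C8 has made half of its change by 30% of the stretch of the path in which the bonds change, and C2-C9 has made half of its change by 58% of that stretch. Their sequence: the blind forecast that O6-C8 would change before C2-C9 along the path holds: along the path C2-C9 lags behind O6-C8. The forecast that the path would run in one stage holds: along the path the bonds change in one stage.

How high is the climb? The calculation gives a 35.9 kcal/mol barrier above the minimum at the reactant end of the path, in electronic energy at ωB97M-V/def2-TZVP//B3LYP-D3(BJ)/def2-SVP in the gas phase, beside a 29.7 kcal/mol barrier above the minimum at the reactant end of the path, in electronic energy at B3LYP-D3(BJ)/def2-SVP in the gas phase. The blind forecast of 32.0 kcal/mol for the barrier in electronic energy above the minimum at the reactant end of the path at B3LYP-D3(BJ)/def2-SVP in the gas phase was 2.3 kcal/mol too high.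

Beyond the top, look again at C2-C9 and O6-C8: the point at 76% of the stretch of the path in which the bonds change has an electronic energy at B3LYP-D3(BJ)/def2-SVP in the gas phase of 16.8 kcal/mol above the minimum at the reactant end of the path, with 1.97 Å for C2-C9 (bond order 0.71), 2.41 Å for O6-C8 (0.05). The path goes on beyond the point at 76% of that stretch: the energy there is still 28.2 kcal/mol above the minimum at the product end of the path. The step as a whole has a reaction energy that comes to -11.4 kcal/mol between the minima at the two ends of the path, in electronic energy at B3LYP-D3(BJ)/def2-SVP in the gas phase.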